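`[CH:3]#[N+:4][CH2-:8].Fc1c(F)c(F)c([C:2]#[CH:6])c(F)c1F>>Fc1c(F)c(F)c([C:2]2=[CH:6][CH2:8][N:4]=[CH:3]2)c(F)c1F`

`[CH:3]#[N+:4][CH2-:8].Clc1cccc([C:2]#[CH:6])c1>>Clc1cccc([C:2]2=[CH:6][CH2:8][N:4]=[CH:3]2)c1`

As drawn, from left to right, either reaction is a 1,3-dipolar cycloaddition of a nitrile ylide to an alkyne.

What stays the same in both reactions is the nitrile ylide, a chain of three atoms. C3 is a carbon with one hydrogen, triple-bonded to N4, which carries the positive charge; N4 is also bonded to C8, a methylene carbon with the negative charge. The partner in the pentafluorophenyl member and in the 3-chlorophenyl member is a terminal alkyne: C6 carries a hydrogen and C2 carries a benzene ring. In both reactions two bonds form, C3-C2 and C8-C6, and no bond is drawn as broken.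

The one group that is changed is that ring on C2, so it sits directly on an atom that takes on a new bond. In the pentafluorophenyl member, fluorine stands on all five free ring positions. In the 3-chlorophenyl member, the ring has one chlorine, meta to the alkyne, and hydrogen on the other four positions. In neither member does a halogen stand on a reacting atom.

Each product is a neutral five-membered ring with one nitrogen. Going round it, one meets C2, C6, C8, N4 and C3. The alkyne's triple bond is now the C2-C6 double bond, and the ylide's carbon-nitrogen triple bond is now a double bond too. C8 is a methylene carbon in the ring, and the benzene ring of each member stands on C2.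

No lower barrier is named where the two lie within 1.0 kcal/mol; the zero of both barriers is the separated molecules; both levels are asked on one set of geometries, optimised at B3LYP-D3(BJ)/def2-SVP; the kind of energy and the medium stay the same throughout: electronic energy, in the gas phase.

The barriers at B3LYP-D3(BJ)/def2-SVP are 4.2 kcal/mol for the pentafluorophenyl member and 6.5 kcal/mol for the 3-chlorophenyl member: the pentafluorophenyl member has the lower one, by 2.3 kcal/mol.

At ωB97M-V/def2-TZVP one finds a barrier of 6.7 kcal/mol for the pentafluorophenyl member and of 8.8 kcal/mol for the 3-chlorophenyl member; the pentafluorophenyl member's is the lower by 2.1 kcal/mol.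

The pentafluorophenyl member's barrier moves by +2.5 kcal/mol from B3LYP-D3(BJ)/def2-SVP to ωB97M-V/def2-TZVP, the 3-chlorophenyl member's by +2.3 kcal/mol; taken as the 3-chlorophenyl member's barrier less the pentafluorophenyl member's, the gap is +2.3 kcal/mol at B3LYP-D3(BJ)/def2-SVP and +2.1 kcal/mol at ωB97M-V/def2-TZVP, a move of 0.2 kcal/mol.

Taking the counted pairs of the class together, 136 pairs of 153 reactions, a single barrier moves by a median of 2.8 kcal/mol, the gap of a pair by a median of 0.5 kcal/mol, signs left aside; eight of ten gaps keep within 0.7 kcal/mol; 99 of the pairs have a gap that is called at B3LYP-D3(BJ)/def2-SVP: at ωB97M-V/def2-TZVP the order is kept in 71 of these, turned round in none and too close to call in 28; this pair is among those counted.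

When a further pair of the class is taken up, the estimate of the gap at ωB97M-V/def2-TZVP is the gap at B3LYP-D3(BJ)/def2-SVP, to within 0.7 kcal/mol in eight cases of ten; a single barrier is another matter: its median move, 2.8 kcal/mol, is at least twice the gap's, 0.5 kcal/mol; how true either level is lies outside these numbers.

With 0.2 kcal/mol, the move of this pair's gap lies within the 0.7 kcal/mol that eight of ten keep; the pair's order holds: the pentafluorophenyl member has the lower barrier at B3LYP-D3(BJ)/def2-SVP and at ωB97M-V/def2-TZVP.

How often such an estimate holds was counted on some computed cases of the class; for further cases it may hold less often.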